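As drawn, the reactant `N[C:6](=O)[CH2:1][NH:8][N:5]=[O:3]` is a short chain. The methylene carbon C1 stands in the middle of it, bonded on one side to the carbonyl carbon C6 of a primary amide group and on the other to the nitrogen N8, which carries one hydrogen. N8 is bonded in turn to the nitroso nitrogen N5, and N5 is doubly bonded to the oxygen O3. The products are `[CH2:1]=[NH:8]`, built from C1 and N8, and `N[C:6](=O)[N:5]=[O:3]`, in which the amide carbon is attached to the nitroso nitrogen. Reading one side against the other, C1-C6 breaks, N8-N5 breaks, and C6-N5 forms, while C1-N8 rises to a double bond. The atoms C1, C6, N5 and N8 form a ring of four at the transition state, and O3 lies outside that ring.

From the structures alone, a forecaster expected a costly step. The forecaster reasoned that a carbon-carbon bond and a nitrogen-nitrogen bond would have to be given up in one event through a small cyclic arrangement, so the barrier should be large. On the sequence, the forecaster argued that C1-C6 would have to stretch before C6 could reach N5, and that the scission of N8-N5 would come afterwards, completing on the descent. The forecaster pictured a saddle point that should lie about midway in the overall reorganisation. Since the nitrogen-nitrogen cleavage was expected to trail the migration, the forecaster concluded that the path would run in two stages through a single transition state.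

Two conventions are needed for what comes next. Throughout, energies are given in electronic energy at B3LYP-D3(BJ)/def2-SVP in the gas phase, unless something else is named, and a barrier is counted from the minimum at the reactant end of the path. In addition, by bond order is meant the Wiberg bond order in the IAO basis, by charge the IAO charge.

The place to begin is on the ascent, with the three bonds of the ring that form or break as the quantities to watch. 24% into the stretch of the path in which the bonds change, the electronic energy at B3LYP-D3(BJ)/def2-SVP in the gas phase stands at 42.0 kcal/mol above the minimum at the reactant end of the path; C6-N5 is 2.29 Å long (bond order 0.06), C1-C6 is 1.62 Å long (0.88), N8-N5 is 1.56 Å long (0.91). What remains to ask about the top of the profile is its height and its position. For the height, the path's own level gives a 68.3 kcal/mol barrier in electronic energy above the minimum at the reactant end of the path at B3LYP-D3(BJ)/def2-SVP in the gas phase. A single-point evaluation on the same geometries yields a 72.1 kcal/mol barrier in electronic energy above the minimum at the reactant end of the path at ωB97M-V/def2-TZVP//B3LYP-D3(BJ)/def2-SVP in the gas phase. Set against the first of these, the blind forecast of 50.0 kcal/mol for the barrier in electronic energy above the minimum at the reactant end of the path at B3LYP-D3(BJ)/def2-SVP in the gas phase lies 18.3 kcal/mol under the calculated value. As to position, the blind forecast that the transition state would be central holds: judged by how far the bond changes have come, the transition state is central.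

The other end of the stretch is the place to see how the two fragments stand toward each other, and how the new bond from the amide carbon to the nitroso nitrogen stands there. 99% into the stretch of the path in which the bonds change, the electronic energy at B3LYP-D3(BJ)/def2-SVP in the gas phase stands at 46.1 kcal/mol above the minimum at the reactant end of the path; C6-N5 is 1.63 Å long (bond order 0.78), C1-C6 is 2.65 Å long (0.02), N8-N5 is 2.30 Å long (0.10).

Two questions about the course of the path are left, and the calculation settles both for the two bonds that break. Concerning the sequence of the two cleavages, the blind forecast that C1-C6 would change before N8-N5 along the path does not hold: along the path N8-N5 and C1-C6 change together. The forecast that the path would run in two stages does not hold: along the path the bonds change in one stage.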